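The structures in `OC[c:3]1nc[cH:2][n:9][n:5]1.CC(=O)OCC[C:8]#[CH:4]>>CC(=O)OCC[c:8]1[c:3](CO)nc[cH:2][cH:4]1.[N:9]#[N:5]` already show which groups sit at the reacting atoms. Here partner A is `OC[c:3]1nc[cH:2][n:9][n:5]1`, which bears C2, C3, N5 and N9, and partner B is `[CH:4]#[C:8]CCOC(C)=O`, which bears C4 and C8. Partner A is a six-membered ring with three nitrogens. In it, C3 bears the hydroxymethyl group and is bonded to N5 and to the third ring nitrogen, while C2 bears a hydrogen and is bonded to N9; N5 and N9 are bonded to each other. In partner B, C8 bears the two-carbon chain that ends in the ester group, and C4 is the terminal alkyne carbon with its hydrogen. The product side names the changes: C3-C8 and C2-C4 form, C3-N5 and N9-C2 break, and N5 and N9 leave as dinitrogen. The product ring keeps one nitrogen, the one bonded to C3 in partner A, and the hydroxymethyl group and the chain end up on the neighbouring ring carbons C3 and C8.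

As drawn, from left to right, this step is a Diels-Alder reaction of a triazine or pyridazine with an alkyne in which dinitrogen leaves in the same kinetic step. From the saddle point the path followed at this level leads down to the aromatic ring and dinitrogen and passes the bicyclic adduct's geometry without stopping at a minimum.

The drawing leaves several questions open. Which of the two new bonds has come further at the saddle point, the one at the carbon with the chain or the one at the terminal carbon? Have the two ring bonds that must break begun to give way by then?

The saddle point has 2.33 Å for C3-C8 and 2.05 Å for C2-C4 and 1.38 Å for C3-N5 and 1.38 Å for N9-C2 at the transition state. The ring of partner A has C3-N5 measuring 1.33 Å at the reactant end of the path and N9-C2 measuring 1.33 Å. For progress along the bonds, note that by bond order is meant the Wiberg bond order in the IAO basis, by charge the IAO charge, at B3LYP-D3(BJ)/def2-SVP. In these terms, the bond order of C2-C4 at the transition state, 0.41, is larger than that of C3-C8, 0.28, and the bond order of C3-N5 at the transition state, 1.24, and that of N9-C2, 1.24, are about the same. As for the sequence of events, along the path C3-C8 changes before C3-N5, and along the path C2-C4 changes before C3-N5. For the two ring bonds that break, along the path N9-C2 and C3-N5 change together. Over the whole set, the four forming and breaking bonds have made 20% of their change in bond order on average at the transition state, and the transition state is early. The path runs in two stages through a single transition state, with no minimum between them.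

Which partner supplies electrons on the way to the saddle point? In the calculation, partner B has given up 0.07 e of charge at the transition state, and partner A has taken up 0.07 e of charge at the transition state.

Energies come next, and energies are given in electronic energy at ωB97M-V/def2-TZVP//B3LYP-D3(BJ)/def2-SVP in the gas phase and a barrier is counted from the complex of the two partners, unless something else is named. For the frontier orbitals, the gap from the HOMO of partner A to the LUMO of partner B at B3LYP-D3(BJ)/def2-SVP, 7.2 eV, is larger than the gap from the HOMO of partner B to the LUMO of partner A at B3LYP-D3(BJ)/def2-SVP, 4.9 eV.

How high is the climb to the saddle point? The calculation gives a barrier that comes to 27.9 kcal/mol in electronic energy above the complex of the two partners at ωB97M-V/def2-TZVP//B3LYP-D3(BJ)/def2-SVP in the gas phase. Where does the step end? The computed path closes with a reaction energy that comes to -94.5 kcal/mol in electronic energy between the minima at the two ends of the path at ωB97M-V/def2-TZVP//B3LYP-D3(BJ)/def2-SVP in the gas phase.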